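Which groups sit on and next to the reacting atoms can be read from the reaction as drawn: `C[C@:4]1([CH:5]=O)[CH:7]=[CH:6][CH:2]=[C:1]1c1ccc(C(F)(F)F)cc1>>C[C:4]1=[C:1](c2ccc(C(F)(F)F)cc2)[CH:2]=[CH:6][C@@H:7]1[CH:5]=O`.

As drawn, from left to right, this step is a [1,5]-sigmatropic shift of an acyl group around a cyclopentadiene ring.

What does the reactant carry? Its core is a five-membered carbon ring with two carbon-carbon double bonds. C4 is the one saturated atom of that ring. It bears a methyl group and a formyl group, whose carbon is C5, and with four different groups on it, C4 is a stereocentre. The oxygen of the formyl group is bonded to C5 alone, and C5 also bears a hydrogen.

What stands next to C4? One ring neighbour is C1, a carbon with no hydrogen, which carries a phenyl ring with a trifluoromethyl group in the para position. C1 is doubly bonded to C2. The other ring neighbour is C7, which bears a hydrogen and is doubly bonded to C6. C2 and C6 each bear one hydrogen and are joined to each other by a single bond.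

Which bonds of the formyl carbon change? C5-C4 breaks and C5-C7 forms, so the formyl group is bonded to a different ring carbon in the product. Its carbon-oxygen double bond stays as drawn.

What happens to the double bonds of the ring? C4-C1 rises to a double bond, and so does C6-C2. C7-C6 drops to a single bond, and so does C2-C1.

What is new in the product? C7 is now the saturated ring atom and the stereocentre, bearing its hydrogen and the formyl group. C4 bears the methyl group and now has a double bond to C1, which still carries the substituted phenyl ring.

B3LYP-D3(BJ)/def2-SVP, gas phase, for energies, geometries and harmonic frequencies alike; in this class one molecule passes through the saddle point, and both barriers count from the reactant at its lowest located minimum.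

The energy that vibrations keep at absolute zero, the zero-point energy, differs between starting point and saddle point: that difference is added.

16.1 kcal/mol in electronic energy, 15.1 kcal/mol with zero-point energy: a correction of -1.0 kcal/mol.

Four in five of 145 counted reactions of the class show a correction from -1.5 kcal/mol to -0.8 kcal/mol, median -1.0 kcal/mol.

A margin of 0.5 kcal/mol around the electronic barrier less 1.0 kcal/mol took in at least four in five of these reactions: keep it for a further reaction.

Here: 15.1 kcal/mol with the median correction, 15.1 kcal/mol by the calculation: 0.0 kcal/mol apart, inside the margin.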